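`C=C(C)C(=C)/[C:1](N[O-:9])=[O+:6]/[H]`

Notes to self on the proton hop. Bonds that change as drawn: O9-H6 forms and O6-H6 breaks. That is the whole list of bonds drawn differently on the two sides.

The starting structure is `C=C(C)C(=C)/[C:1](N[O-:9])=[O+:6]/[H]`. H6 stands on O6, which carries the formal positive charge and is double-bonded to C1. O9 carries the formal negative charge and is attached to the nitrogen on C1. The product is `C=C(C)C(=C)[C:1](N[OH:9])=[O:6]`: the former H6 now stands on O9, O6 is a plain carbonyl oxygen, and both formal charges are gone. The branched diene part attached to C1 is drawn the same on both sides.

Count the atoms that H6 has to bridge: O6, C1, the nitrogen, O9, plus H6 itself. At the saddle point the reacting atoms form a ring of five atoms.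

The saddle point and the minima on both sides were optimised at B3LYP-D3(BJ)/def2-SVP; every other level is a single point on those geometries. Questions for these notes: how high is the barrier for moving H6 across, and by how much does that number move when the level is changed?

Convention before any energies: barriers are counted from the minimum at the reactant end of the path; unless something else is named they are given in electronic energy, in the gas phase, at B3LYP-D3(BJ)/def2-SVP.

For the climb itself, the calculation gives that the barrier in electronic energy above the minimum at the reactant end of the path in the gas phase, always with the saddle point and the minima on both sides as optimised at B3LYP-D3(BJ)/def2-SVP, comes to 1.8 kcal/mol at B3LYP-D3(BJ)/def2-SVP, 1.7 kcal/mol at B3LYP/def2-SVP, 1.5 kcal/mol at M06-2X/def2-TZVP and 1.3 kcal/mol at ωB97M-V/def2-TZVP.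

Reaction energies next, same order of levels. The geometry's own level gives a reaction energy of -11.6 kcal/mol in electronic energy between the minima at the two ends of the path at B3LYP-D3(BJ)/def2-SVP in the gas phase. Leaving off the dispersion term, the calculation gives a reaction energy of -11.7 kcal/mol in electronic energy between the minima at the two ends of the path at B3LYP/def2-SVP//B3LYP-D3(BJ)/def2-SVP in the gas phase. Then comes a reaction energy of -13.6 kcal/mol in electronic energy between the minima at the two ends of the path at M06-2X/def2-TZVP//B3LYP-D3(BJ)/def2-SVP in the gas phase. The remaining level gives a reaction energy of -14.1 kcal/mol in electronic energy between the minima at the two ends of the path at ωB97M-V/def2-TZVP//B3LYP-D3(BJ)/def2-SVP in the gas phase.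

Now the shifts in the barrier against the geometry's own level. For the dispersion term, the calculation finds that at B3LYP-D3(BJ)/def2-SVP, in electronic energy, the D3(BJ) dispersion term moves the barrier, counted from the minimum at the reactant end of the path, by 0.1 kcal/mol, which counts as about the same. Going on, in electronic energy in the gas phase, the change from B3LYP-D3(BJ)/def2-SVP to M06-2X/def2-TZVP//B3LYP-D3(BJ)/def2-SVP moves the barrier, counted from the minimum at the reactant end of the path, by 0.3 kcal/mol, which counts as about the same. Finally, in electronic energy in the gas phase, the change from B3LYP-D3(BJ)/def2-SVP to ωB97M-V/def2-TZVP//B3LYP-D3(BJ)/def2-SVP moves the barrier, counted from the minimum at the reactant end of the path, by 0.5 kcal/mol, which counts as about the same.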